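`[Pd:6]([Cl:3])(<-[C:2]1N(c2c(C(C)C)cccc2C(C)C)C=CN1c1c(cccc1C(C)C)C(C)C)[CH2:5][CH2:1]c1cc(sc1)/C=C1/C(=O)NC(=S)N1`

Here is the step you asked about, what it costs H1 to pass from C1 to the metal: `[Pd:6]([Cl:3])(<-[C:2]1N(c2c(C(C)C)cccc2C(C)C)C=CN1c1c(cccc1C(C)C)C(C)C)[CH2:5][CH2:1]c1cc(sc1)/C=C1/C(=O)NC(=S)N1>>[PdH:6]<-1(<-[C:2]2N(C=CN2c2c(cccc2C(C)C)C(C)C)c2c(C(C)C)cccc2C(C)C)([Cl:3])<-[CH2:5]=[CH:1]1c1csc(c1)/C=C1\NC(=S)NC1=O` Start at the far end, at the thiohydantoin ring with its carbonyl and its thiocarbonyl. A carbon-carbon double bond joins that ring to a methine carbon, and this carbon sits on the thiophene ring. Another carbon of the thiophene carries C1, which holds H1 and is bonded to C5, and C5 is bonded to Pd6. The step is a beta-hydride elimination at palladium. Those are the atoms in play. Both geometries and energies were taken from OrbMol v2 (a neural network potential). The ligands on Pd6 at the start include a bis(diisopropylphenyl) imidazolylidene carbene and chloride. The drawing leaves it out, but at the start H1 and C1 are already held by Pd6, an agostic contact. By the drawing, Pd6-H1 forms, and C1-H1 breaks; C1 joins Pd6 as part of the bound alkene. At the start C5 stands across Pd6 from C2, at the end the former H1 from Cl3, and no rearranged form was computed.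

Working from a note on the starting form, the drawing and the kind of step, with no number to hand, the forecaster judged the start already primed, with H1 resting on Pd6, C1-H1 stretched and the open site on the metal filled. H1 only had to slide from C1 onto the metal while C5 and C1 became a side-on alkene, which suggested a small barrier. Placing C5 across from the carbene carbon C2 set two strong donors against each other, and the forecaster took this as a weakness of the start that elimination would relieve, with an alkene facing the carbene and the new hydride facing chloride. The neutral metal with its chloride looked fairly electron-rich, ready to accept H1 as a hydride. The thiophene ring on C1 seemed likely to conjugate with the new alkene and steady both the saddle point and the end, while the diisopropylphenyl arms mainly shielded the metal at a modest cost. Even then, breaking the carbon-hydrogen bond appeared to cost slightly more than the metal-hydride bond and the alkene's hold on the metal returned, which pointed to a mildly uphill step. With the end slightly above the start, the forecaster pictured a fairly late saddle point, with Pd6-H1 almost a full hydride bond and C1-H1 well stretched.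

Now the calculation, geometry first. C1-H1 moves from 1.21 Å at the start to 1.63 Å at the saddle; Pd6-C1 is 2.29 Å at the start and 2.25 Å in the transition state. The guess for C1-H1 at the saddle, 1.50 Å, lay 0.13 Å too short. At the saddle point Pd6-H1 is 1.56 Å, at the end 1.54 Å. The forecast of 1.58 Å for Pd6-H1 in the transition structure turned out 0.02 Å too long. Pd6-C5 moves from 2.01 Å through 2.12 Å at the saddle point to 2.25 Å; C5-C1 goes from 1.48 Å through 1.40 Å at the saddle to 1.36 Å. Pd6-C2 is 2.11 Å at the start, 2.07 Å at the saddle and 1.99 Å at the end; at the transition state Pd6-Cl3 comes to 2.37 Å; it is 2.32 Å at the start and 2.40 Å at the end.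

OrbMol v2 aims to copy ωB97M-V/def2-TZVPD; a small network trained at that level on similar steps corrected its electronic energies. Now for the energies, the part you asked about. Barriers start from the starting form, as gas-phase electronic energy. The step passes through a saddle point 1.6 kcal/mol above the start. The path began from one initial conformer. The guess for the barrier, 4.5 kcal/mol, ended up 2.9 kcal/mol too high. Counted from the start, the final form is 8.0 kcal/mol lower. The guess for the end minus the start, 2.0 kcal/mol, proved 10.0 kcal/mol too high. One barrier of the step, forward or back, lies near the method's error. Zero-point energy is not part of the electronic energies, and a hydrogen moves in this step. The earlier and later steps of the cycle were not calculated.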